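The forecaster could see the drawn structures, the bonds that change, the level and the medium, and it could see no number from the calculation. Here is the step as drawn: `[H]/N=[C:4]([OH:5])/[CH:2]=[C:8](\C)O>>C[C:8](O)([OH:5])[CH:2]=[C:4]=N`.

Read it like any scheme on a whiteboard. In the reactant, C4 carries the nitrogen and the hydroxyl oxygen O5, C2 is the carbon in the middle, and C8 carries a methyl group and a second hydroxyl group, with a double bond drawn between C2 and C8. In the product, O5 is bonded to C8, which is now a saturated carbon with two hydroxyl groups and a methyl group. C4 has become the middle carbon of a cumulated chain that runs from C2 through C4 to the nitrogen. So C8-O5 forms and C4-O5 breaks. C8-C2 drops to a single bond and C4-C2 rises to a double bond. The oxygen has to get from one end of a three-carbon frame to the other, and at the transition state the reacting atoms form a ring of four atoms.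

The forecaster reasoned that this is a concerted shift of an oxygen group across three atoms. It reasoned that such shifts are electronically disfavoured because the oxygen must bridge the two end carbons while the old bond is largely broken and the new one only partly made. The forecaster pictured a transition state with strong charge separation. The frame should look like a conjugated cation, and the oxygen should act as a hydroxide-like bridge at long distances to both ends. From this the forecaster expected a barrier well above ordinary polar additions. The forecaster judged that the product should lie well above the reactant. It reasoned that the product gives up the conjugation of the frame and puts two hydroxyl groups on one saturated carbon. A product lying uphill should resemble the transition state, so the forecaster expected a late saddle point. The forecaster expected two long partial bonds, with the breaking C4-O5 a little longer than the forming C8-O5.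

The calculation locates a saddle point with a single imaginary frequency of 582i cm-1, and the path has a single stage. For the new bond, the optimised structure has a C8-O5 distance of 1.91 Å at the transition state, on its way to a C8-O5 distance of 1.41 Å at the product end of the path. The blind forecast of 1.94 Å for C8-O5 at the transition state is 0.03 Å longer than the calculated value and counts as a hit. The bond being given up begins with a C4-O5 distance of 1.38 Å at the reactant end of the path. The saddle point has a C4-O5 distance of 1.77 Å at the transition state. The forecast of 2.02 Å for C4-O5 is 0.25 Å longer than the calculated value. Side by side, C8-O5 at the transition state, 1.91 Å, is longer than C4-O5, 1.77 Å. The forecast that the breaking C4-O5 would be the longer of the two does not hold. The motion over the saddle point is shared: of the stretching of the two forming and breaking bonds in the imaginary mode, C8-O5 makes up 45%, and of the stretching of the two forming and breaking bonds in the imaginary mode, C4-O5 makes up 55%.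

Now the energies. For these, what follows is electronic energy at ωB97M-V/def2-TZVP on geometries from B3LYP-D3(BJ)/def2-SVP in the gas phase wherever nothing else is named, with each barrier counted from the minimum at the reactant end of the path. The step carries a reaction energy in electronic energy between the minima at the two ends of the path at ωB97M-V/def2-TZVP//B3LYP-D3(BJ)/def2-SVP in the gas phase that comes to 12.3 kcal/mol. Next comes the climb itself: the barrier in electronic energy above the minimum at the reactant end of the path in the gas phase, always with the saddle point and the minima on both sides as optimised at B3LYP-D3(BJ)/def2-SVP, comes to 60.5 kcal/mol at B3LYP-D3(BJ)/def2-SVP, 64.4 kcal/mol at M06-2X/def2-TZVP and 60.6 kcal/mol at ωB97M-V/def2-TZVP. The blind forecast of 52.0 kcal/mol for the barrier in electronic energy above the minimum at the reactant end of the path at ωB97M-V/def2-TZVP//B3LYP-D3(BJ)/def2-SVP in the gas phase lies 8.6 kcal/mol under the calculated value.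

That leaves the question of where the saddle point stands on the path. By bond order is meant the Wiberg bond order in the IAO basis, by charge the IAO charge, at B3LYP-D3(BJ)/def2-SVP. The two carbon-oxygen bonds show a bond order of 0.43 for C8-O5 at the transition state and a bond order of 0.52 for C4-O5. The frame shows a bond order of 1.15 for C8-C2 and a bond order of 1.41 for C4-C2. In terms of progress, C8-O5 has made 44% of its change in bond order, and C4-O5 has made 49% of its change in bond order. The two forming and breaking bonds have made 47% of their change in bond order on average, with a synchronicity of 0.94 at the transition state. The blind forecast that the transition state would be late does not hold: the saddle point is central.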